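`C/[N:4]=[N+:8](\C)[N-:2]C1CC1.FC(F)[C:6]#[CH:7]`

What changes in this cycloaddition when the group on N2 is cyclopropyl in one reaction and trifluoroacetyl in the other?

Good question, and we can begin with the drawings. One reactant is `C/[N:4]=[N+:8](\C)[N-:2]C1CC1`, the other is `C/[N:4]=[N+:8](\C)[N-:2]C(=O)C(F)(F)F`, and both meet the same alkyne, `[CH:7]#[C:6]C(F)F`. Read along the chain of three nitrogens. N4 carries a methyl group, the central N8 carries a methyl group and the formal positive charge, and N2 carries the formal negative charge and the group we are varying. On the alkyne, C6 bears the difluoromethyl group and C7 bears a hydrogen. Written out for the cyclopropyl member, the reaction is `C/[N:4]=[N+:8](\C)[N-:2]C1CC1.FC(F)[C:6]#[CH:7]>>C[N:4]1[N:8](C)[N:2](C2CC2)[CH:7]=[C:6]1C(F)F`. Two bonds form, N4-C6 and N2-C7, and a ring of five atoms closes. The change therefore sits directly on N2, an atom that gains a new bond.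

Now, what might one expect from that? The forecaster reasoned that the difluoromethyl group would make the alkyne an electron-poor acceptor. It expected a cyclopropyl group to leave the negative charge localised on N2 and the nitrogen chain strongly nucleophilic there. The forecaster thought that a trifluoroacetyl group would draw that charge into the acyl oxygen and lower the filled orbital of the chain. It argued that the planar conjugated arrangement would also need extra distortion as N2 bends toward C7. The forecaster expected the cyclopropyl member to have the lower barrier, and it guessed a size for the gap as well.

For the energies, the level is ωB97M-V/def2-TZVP//B3LYP-D3(BJ)/def2-SVP in the gas phase and the energies are given in electronic energy, unless something else is named; a barrier is counted from the separated molecules. On the order of the two members, the blind forecast that the cyclopropyl member would have the lower barrier does not hold: the barrier in electronic energy above the separated molecules at ωB97M-V/def2-TZVP//B3LYP-D3(BJ)/def2-SVP in the gas phase for the cyclopropyl member, 11.3 kcal/mol, is higher than that for the trifluoroacetyl member, 9.2 kcal/mol. The blind forecast of 5.0 kcal/mol for the gap by which the cyclopropyl member would lie below the other, both barriers taken in electronic energy above the separated molecules at ωB97M-V/def2-TZVP//B3LYP-D3(BJ)/def2-SVP in the gas phase, came out 7.1 kcal/mol too large. Stepping from one member to the other, the barrier in electronic energy above the separated molecules at ωB97M-V/def2-TZVP//B3LYP-D3(BJ)/def2-SVP in the gas phase of the cyclopropyl member lies 2.1 kcal/mol above that of the trifluoroacetyl member. Set beside that is a second pair of barriers: the barrier in electronic energy above the separated molecules at B3LYP-D3(BJ)/def2-SVP in the gas phase for the cyclopropyl member, 6.7 kcal/mol, is higher than that for the trifluoroacetyl member, 2.7 kcal/mol. Looking across to the products, the reaction energy in electronic energy between the separate, relaxed molecules of the two sides at ωB97M-V/def2-TZVP//B3LYP-D3(BJ)/def2-SVP in the gas phase for the trifluoroacetyl member, -64.2 kcal/mol, is lower than that for the cyclopropyl member, -58.4 kcal/mol.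

Now look inside the two transition states. For the quantities we use there, the bond orders are of Wiberg's kind, in the IAO basis and the charges are IAO charges, at B3LYP-D3(BJ)/def2-SVP. The transition state is early in both members. The changed group stands on N2. The bond to look at is N2-C7, and then N4-C6 at the other end of the chain, along with the charges on N2 and C6. The two members are about the same in the share of its change in bond order that N4-C6 has made, the share of its change in bond order that N2-C7 has made, the charge on N2 and the charge on C6, all at the transition state. That leaves two reacting atoms to examine, N4 and C7. At N4, the charge on N4 at the transition state of the trifluoroacetyl member, -0.19 e, is more positive than that at the transition state of the cyclopropyl member, -0.25 e. At C7, the charge on C7 at the transition state of the cyclopropyl member, -0.18 e, is more negative than that at the transition state of the trifluoroacetyl member, -0.13 e.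

Which of these charges goes with the barrier in this pair?

In this pair the lower barrier in electronic energy above the separated molecules at ωB97M-V/def2-TZVP//B3LYP-D3(BJ)/def2-SVP in the gas phase goes with the less negative charge on C7 at the transition state.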